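`C[C:8](=O)[O:6]/[CH:3]=[N:7]/c1ccccc1Cl>>C[C:8](=O)[N:7](c1ccccc1Cl)[CH:3]=[O:6]`

`CC(C)/[N:7]=[CH:3]/[O:6][C:8](C)=O>>CC(C)[N:7]([C:8](C)=O)[CH:3]=[O:6]`

As drawn, from left to right, either reaction is a Mumm rearrangement.

One group differs between the two structures: N7 carries a 2-chlorophenyl ring in the 2-chlorophenyl member and an isopropyl group in the isopropyl member. The rest of the two starting molecules is the same. Each has an acetyl group bound through its carbonyl carbon, C8, to O6. O6 is bound to C3, which carries one hydrogen and a double bond to N7. In both reactions the acetyl group changes partners within the molecule: N7-C8 forms and O6-C8 breaks. C3-N7 drops to a single bond and C3-O6 rises to a double bond. The changed group stands directly on N7, an atom that gains a bond to C8. In the 2-chlorophenyl member a ring carbon is bound to N7, and the chlorine sits on the neighbouring ring carbon. In the isopropyl member N7 is bound to the central carbon of the group, which bears two methyl groups. In each product N7 bears three groups: the acetyl group through C8, a formyl group made up of C3 and O6, and the group it started with.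

Two barriers that lie 1.0 kcal/mol or less apart count as too close to call; either member's barrier starts from the reactant at its lowest located minimum; the numbers compared are electronic energies at B3LYP-D3(BJ)/def2-SVP; the geometries come from the gas phase for both media.

In the gas phase the calculation gives 18.0 kcal/mol for the 2-chlorophenyl member and 23.5 kcal/mol for the isopropyl member; the gap is 5.5 kcal/mol, and the lower barrier is the 2-chlorophenyl member's.

The barriers in a conductor-like polarizable continuum model of acetonitrile are 17.7 kcal/mol for the 2-chlorophenyl member and 22.7 kcal/mol for the isopropyl member, a gap of 5.0 kcal/mol with the 2-chlorophenyl member as the lower.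

Going from the gas phase to the conductor-like model of acetonitrile, the barrier of the 2-chlorophenyl member moves by -0.3 kcal/mol, that of the isopropyl member by -0.8 kcal/mol; the gap between the two, counted as the isopropyl member's barrier less the 2-chlorophenyl member's, changes from +5.5 kcal/mol to +5.0 kcal/mol, by 0.5 kcal/mol.

For the 136 pairs counted in this class, which 109 reactions make up, the same change of medium moves a barrier by 0.7 kcal/mol in the median and a pair's gap by 0.5 kcal/mol, sizes without sign; eight of ten gaps move by 1.0 kcal/mol or less; where the gap is called in the gas phase, in 70 pairs, the order holds in the conductor-like model of acetonitrile in 51, turns in none and is too close to call in 19; this pair is among those counted.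

As for a further pair of this class, take the gap in the gas phase as the estimate of the gap in the conductor-like model of acetonitrile, usually to within 1.0 kcal/mol; the barriers themselves move somewhat further: 0.7 kcal/mol in the median against 0.5 kcal/mol, less than twice as far; what is counted is what the change of medium does to a pair's gap, not the error of the continuum model.

This pair's gap moves by 0.5 kcal/mol, within the allowance of 1.0 kcal/mol; the order of the two holds, with the 2-chlorophenyl member the lower in the gas phase as in the conductor-like model of acetonitrile.

How often such an estimate holds was counted on some computed cases of the class; for further cases it may hold less often.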